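How high is the barrier for the step `CO[C:4]1=[C:11](C)[C@H:3]2[C:1](C(F)(F)F)=[CH:9][C@@H:6]1[C:10](=O)[O:5]2>>O=[C:10]=[O:5].CO[c:4]1[cH:6][cH:9][c:1](C(F)(F)F)[cH:3][c:11]1C`, and what does its transition state look like?

At first sight the forecaster reasoned that the two bonds holding the bridge onto the ring would break together, and that the bridge would leave as carbon dioxide. Let us read the drawing with that thought in mind, slowly and atom by atom. The reactant has a six-membered carbocycle that runs C1, C9, C6, C4, C11, C3. A double bond joins C1 to C9, and C1 bears the trifluoromethyl group. A second double bond joins C4 to C11; C4 bears the methoxy group and C11 bears the methyl group. A bridge of two atoms spans the ring: O5 is bonded to C3, C10 is bonded to C6, and C10 also bears the carbonyl oxygen. The bonds that break are C6-C10 and C3-O5, and the products are `O=C=O` and `COc1ccc(C(F)(F)F)cc1C`.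

The step drawn here, read from left to right, is a retro-Diels-Alder loss of carbon dioxide from the bicyclic adduct of a 2-pyrone and an alkyne.

Now for the forecaster's reasoning on the two breaking bonds. The forecaster reasoned that C3-O5 would be the weaker and more polarizable of the pair. It reasoned that cleavage of that bond would place partial negative charge on O5, and that the forming carbonyl of carbon dioxide would accommodate this charge well. The forecaster thought that C3 would help too, since the neighbouring alkene carbon C11 should stabilize developing positive or radical character there. C6 should get less help from its link through C9 to the electron-poor alkene with the trifluoromethyl group. So C3-O5 should be the longer bond at the transition state, and C6-C10 should stay tighter.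

The forecaster expected the methoxy group to lower the barrier somewhat and the trifluoromethyl group to raise it slightly. It reasoned that this loss of carbon dioxide would need heating. The forecaster concluded that the transition state would be central, since both bonds should already be considerably stretched.

Now let us turn to the calculation and go through these questions in turn. Its saddle point carries a single imaginary frequency of 490i cm-1.

Take the carbon-carbon bond of the bridge. The path starts with C6-C10 at 1.55 Å at the reactant end of the path and arrives at C6-C10 at 1.70 Å at the transition state. The forecast of 2.05 Å for C6-C10 came out 0.35 Å too long.

The carbon-oxygen bond comes next. Here the path starts with C3-O5 at 1.47 Å at the reactant end of the path and arrives at C3-O5 at 1.91 Å at the transition state. The forecast of 2.25 Å for C3-O5 came out 0.34 Å too long.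

One definition is needed before we ask how far each bond has come: by bond order is meant the Wiberg bond order in the IAO basis, by charge the IAO charge, at B3LYP-D3(BJ)/def2-SVP. C6-C10 has covered 22% of the way to its product bond order at the transition state. C3-O5 has covered 48% of the way to its product bond order. On average the two breaking bonds stand at 35% of their change in bond order. As for the place of the saddle point on the path, the blind forecast that the transition state would be central does not hold: the saddle point is early.

Let us look at the two bonds side by side. The bond order of C3-O5 at the transition state, 0.46, is smaller than that of C6-C10, 0.71. Along the path C6-C10 lags behind C3-O5. Of the stretching of the two breaking bonds in the imaginary mode, C3-O5 makes up 71%. Along the path the bonds change in one stage.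

What about the rest of the ring? The two bonds drawn double in the reactant stand with C9-C1 with a bond order of 1.72 at the transition state and C4-C11 with a bond order of 1.52. The ring bonds at C6 come with C6-C9 with a bond order of 1.07 and C6-C4 with a bond order of 1.05. Those at C3 show C1-C3 with a bond order of 1.09 and C3-C11 with a bond order of 1.20. In the bridge, the saddle point has O5-C10 with a bond order of 1.38.

That leaves the energies. Energies are given in electronic energy at ωB97M-V/def2-TZVP//B3LYP-D3(BJ)/def2-SVP in the gas phase, unless something else is named, and a barrier is counted from the minimum at the reactant end of the path. Across the whole step the calculation assigns a reaction energy in electronic energy between the minima at the two ends of the path at ωB97M-V/def2-TZVP//B3LYP-D3(BJ)/def2-SVP in the gas phase that comes to -50.6 kcal/mol. For the saddle point, the climb comes out as a barrier in electronic energy above the minimum at the reactant end of the path at ωB97M-V/def2-TZVP//B3LYP-D3(BJ)/def2-SVP in the gas phase that comes to 15.8 kcal/mol. The blind forecast of 27.0 kcal/mol for the barrier in electronic energy above the minimum at the reactant end of the path at ωB97M-V/def2-TZVP//B3LYP-D3(BJ)/def2-SVP in the gas phase came out 11.2 kcal/mol too high.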